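`c1cc([C@@H:3]2[CH:9]=[CH:2][CH2:1][N:5]=[N:6]2)co1>>c1cc(/[CH:3]=[CH:9]\[CH:2]=[CH2:1])co1.[N:6]#[N:5]`

`Clc1cccc([C@@H:3]2[CH:9]=[CH:2][CH2:1][N:5]=[N:6]2)c1>>Clc1cccc(/[CH:3]=[CH:9]\[CH:2]=[CH2:1])c1.[N:5]#[N:6]`

The two reactions shown share their class: either one, taken from left to right as drawn, is a retro-Diels-Alder loss of dinitrogen from a 3,6-dihydropyridazine to a diene.

Same in both the 3-furyl member and the 3-chlorophenyl member: the left-hand side is a single molecule built on a six-membered ring of four carbons and two nitrogens, and the right-hand side is two molecules, a diene and dinitrogen. Going round the ring, the atoms are C3, C9, C2, C1, N5, N6, with N6 bonded back to C3. Two bonds are gone on the right: C3-N6 and C1-N5. No new bond joins atoms that were unbonded on the left. C3-C9 rises to a double bond, and so does C2-C1, while C9-C2 drops to a single bond. N5-N6 rises to a triple bond, and that nitrogen pair is the dinitrogen.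

The one changed group is on C3: a 3-furyl group in the 3-furyl member, a 3-chlorophenyl group in the 3-chlorophenyl member. On the left it sits directly on C3, an end of both C3-N6 and C3-C9. The other lost bond, C1-N5, has no atom in common with C3. On the right the group is on the end of the diene chain, at the C3-C9 double bond, and C1 is the chain's other end.

Structures are not part of the comparison: reactants and products are those optimised at B3LYP-D3(BJ)/def2-SVP for both levels; reaction energies are ranked with their signs, the more negative being the lower, and not ranked at 1.0 kcal/mol or less apart; either member's reaction energy is a difference between the separate, relaxed molecules of the two sides: right-hand side less left-hand side; the four reaction energies are electronic energies, computed for the gas phase.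

At B3LYP-D3(BJ)/def2-SVP the 3-furyl member shows a reaction energy of -36.5 kcal/mol, the 3-chlorophenyl member one of -34.8 kcal/mol: a difference of 1.7 kcal/mol, and the 3-furyl member lies lower.

At ωB97M-V/def2-TZVP the reaction energy of the 3-furyl member is -39.5 kcal/mol and that of the 3-chlorophenyl member -38.5 kcal/mol; with a difference of 1.0 kcal/mol no lower member is named.

Subtracting the 3-furyl member's reaction energy from the 3-chlorophenyl member's gives the energy of a formal exchange: the 3-chlorophenyl member's reaction forwards, the 3-furyl member's backwards.

On going from B3LYP-D3(BJ)/def2-SVP to ωB97M-V/def2-TZVP the reaction energy of the 3-furyl member shifts by -3.0 kcal/mol, the one of the 3-chlorophenyl member by -3.7 kcal/mol; with its sign, the difference is +1.7 kcal/mol before and +1.0 kcal/mol after the change, 0.7 kcal/mol apart.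

In this class, where 315 pairs of 253 reactions are counted, this change of level shifts a reaction energy by 4.5 kcal/mol and the difference within a pair by 0.5 kcal/mol, median sizes; in eight pairs out of ten the difference changes by at most 1.2 kcal/mol; of 240 pairs with a lower member at B3LYP-D3(BJ)/def2-SVP, that member is still the lower at ωB97M-V/def2-TZVP in 201, the other one in none, and the call is too close in 39; this pair is one of the pairs counted for the class.

On a further pair from this class, the difference at B3LYP-D3(BJ)/def2-SVP serves as the estimate at ωB97M-V/def2-TZVP, to within 1.2 kcal/mol eight times out of ten; the lower member stays the lower in 201 of 240 pairs that can be ranked; a difference changes by 0.5 kcal/mol in the median, a reaction energy on its own shifts by 4.5 kcal/mol: at least twice as much; the accuracy of either level is not what these counts test.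

This pair's own difference changes by 0.7 kcal/mol between the two settings, within the rule's 1.2 kcal/mol; and a ranking is possible at B3LYP-D3(BJ)/def2-SVP (the 3-furyl member lower) but not at ωB97M-V/def2-TZVP.

How often such an estimate holds was counted on some computed cases of the class; for further cases it may hold less often.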